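`CC[C:2]#[N+:8][O-:5].C[C:3](C=O)=[CH2:1]`

The ring in which the bonds change holds five atoms at the saddle point, C2, N8, O5, C1 and C3, and the step is drawn as `CC[C:2]#[N+:8][O-:5].C[C:3](C=O)=[CH2:1]>>CC[C:2]1=[N:8][O:5][CH2:1][C@@:3]1(C)C=O`. The step drawn here, read from left to right, is a 1,3-dipolar cycloaddition of a nitrile oxide to an alkene.

On the left, C2 carries the ethyl group and a triple bond to N8. N8 bears the positive formal charge, and O5, attached to N8, bears the negative one. In the second molecule, C3 carries a methyl group and a formyl group, and its double bond runs to the methylene end C1. Two bonds form: C2-C3 closes between the two carbon ends, and O5-C1 closes between the oxygen and the methylene carbon. C3-C1 drops to a single bond, and C2-N8 is drawn double on the right, where the formal charges are gone. The product contains a five-membered ring, with the ethyl group on C2 and the methyl and formyl groups both on C3.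

The saddle point and the minima on both sides were optimised at B3LYP-D3(BJ)/def2-SVP in the gas phase, and B3LYP/6-31G(d) and M06-2X/def2-TZVP enter as single points on those geometries. How high is the barrier at the geometry's own level, what do the two single-point levels give, and what does the reaction energy come to at each? Unless something else is named, an energy here is an electronic energy at B3LYP-D3(BJ)/def2-SVP in the gas phase and a barrier is counted from the separated molecules.

For the step itself, the calculation finds a 6.9 kcal/mol barrier in electronic energy above the separated molecules at B3LYP-D3(BJ)/def2-SVP in the gas phase. The next single point yields a 13.7 kcal/mol barrier in electronic energy above the separated molecules at B3LYP/6-31G(d)//B3LYP-D3(BJ)/def2-SVP in the gas phase. The remaining single point yields a 13.7 kcal/mol barrier in electronic energy above the separated molecules at M06-2X/def2-TZVP//B3LYP-D3(BJ)/def2-SVP in the gas phase.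

Now the two ends of the path. The optimised minima give a reaction energy of -36.2 kcal/mol in electronic energy between the separate, relaxed molecules of the two sides at B3LYP-D3(BJ)/def2-SVP in the gas phase. The next single point yields a reaction energy of -31.6 kcal/mol in electronic energy between the separate, relaxed molecules of the two sides at B3LYP/6-31G(d)//B3LYP-D3(BJ)/def2-SVP in the gas phase. The remaining single point yields a reaction energy of -39.1 kcal/mol in electronic energy between the separate, relaxed molecules of the two sides at M06-2X/def2-TZVP//B3LYP-D3(BJ)/def2-SVP in the gas phase.

How far does each single-point barrier stand from the barrier at the geometry's own level? With B3LYP-D3(BJ)/def2-SVP as the reference, B3LYP/6-31G(d)//B3LYP-D3(BJ)/def2-SVP gives a barrier, counted from the separated molecules, that is 6.8 kcal/mol higher, in electronic energy in the gas phase. For the remaining level, with B3LYP-D3(BJ)/def2-SVP as the reference, M06-2X/def2-TZVP//B3LYP-D3(BJ)/def2-SVP gives a barrier, counted from the separated molecules, that is 6.8 kcal/mol higher, in electronic energy in the gas phase.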